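In `CCC[C:5]([N-:2][N+:10]#[C:4]C)=[C:6](C)[CH3:9]>>CCC/[C:5](=[N:2]/[N:10]=[CH:4]/C)[C:6](C)=[CH2:9]`, C4 carries a methyl group and is triply bonded to N10, which bears the formal positive charge. N10 is bonded to N2, which bears the formal negative charge, and N2 stands on C5. C5 carries a propyl group and is doubly bonded to C6. C6 carries two methyl groups, and the carbon of one of them, C9, holds H9. The drawn product requires that the H9-C9 bond breaks and the H9-C4 bond forms. Across the same step, C5-N2 rises to a double bond, C9-C6 rises to a double bond and C6-C5 drops to a single bond. N10-C4, drawn triple in the reactant, is drawn double in the product.

As drawn, from left to right, this step is a [1,6] shift of hydrogen from a methyl group, cis to the dipole on the far carbon of the vinyl group, to the nitrile carbon of an N-vinyl nitrile imine, giving an azine. This shift is one of two rival steps of this nitrile imine, and this calculation does not show it to beat the other, ring closure to a 4H-pyrazole.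

Two questions stand open for this one shift: how high is its saddle point, and how far does that number differ from one level of theory to the next? And where does the product lie against the reactant? The saddle point and the minima on both sides were optimised at B3LYP-D3(BJ)/def2-SVP, and each other level named below is a single point on those geometries. Throughout, unless the sentence names something else, read every energy as electronic energy at B3LYP-D3(BJ)/def2-SVP in the gas phase and every barrier as measured from the reactant at its lowest located minimum.

The calculation finds a 23.6 kcal/mol barrier in electronic energy above the reactant at its lowest located minimum at B3LYP-D3(BJ)/def2-SVP in the gas phase. For the step from end to end there is a -19.3 kcal/mol reaction energy in electronic energy between the reactant and the product, each at its lowest located minimum at B3LYP-D3(BJ)/def2-SVP in the gas phase.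

Next comes B3LYP/6-31G(d), a single point on the same structures. This single point returns a 24.1 kcal/mol barrier in electronic energy above the reactant at its lowest located minimum at B3LYP/6-31G(d)//B3LYP-D3(BJ)/def2-SVP in the gas phase. Between the two ends it gives a -20.7 kcal/mol reaction energy in electronic energy between the reactant and the product, each at its lowest located minimum at B3LYP/6-31G(d)//B3LYP-D3(BJ)/def2-SVP in the gas phase. Set against B3LYP-D3(BJ)/def2-SVP, B3LYP/6-31G(d)//B3LYP-D3(BJ)/def2-SVP moves the barrier, counted from the reactant at its lowest located minimum, by 0.5 kcal/mol: the two values count as about the same; both barriers are in electronic energy in the gas phase.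

What does PBE0-D3(BJ)/def2-SVP give for the same saddle point? Its single point yields a 22.6 kcal/mol barrier in electronic energy above the reactant at its lowest located minimum at PBE0-D3(BJ)/def2-SVP//B3LYP-D3(BJ)/def2-SVP in the gas phase. Reactant and product are separated by a -18.2 kcal/mol reaction energy in electronic energy between the reactant and the product, each at its lowest located minimum at PBE0-D3(BJ)/def2-SVP//B3LYP-D3(BJ)/def2-SVP in the gas phase. Set against B3LYP-D3(BJ)/def2-SVP, PBE0-D3(BJ)/def2-SVP//B3LYP-D3(BJ)/def2-SVP moves the barrier, counted from the reactant at its lowest located minimum, by 1.0 kcal/mol: the two values count as about the same; both barriers are in electronic energy in the gas phase.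

The remaining single point uses M06-2X/6-311+G(d,p). Here the calculation reports a 25.5 kcal/mol barrier in electronic energy above the reactant at its lowest located minimum at M06-2X/6-311+G(d,p)//B3LYP-D3(BJ)/def2-SVP in the gas phase. Reactant and product lie apart by a -25.7 kcal/mol reaction energy in electronic energy between the reactant and the product, each at its lowest located minimum at M06-2X/6-311+G(d,p)//B3LYP-D3(BJ)/def2-SVP in the gas phase. Set against B3LYP-D3(BJ)/def2-SVP, M06-2X/6-311+G(d,p)//B3LYP-D3(BJ)/def2-SVP raises the barrier, counted from the reactant at its lowest located minimum, by 1.9 kcal/mol; both barriers are in electronic energy in the gas phase.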